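In the reaction `C=C[C:8](N)=[O:2].C[CH2:3][CH2:1][NH2:7]>>[NH:7]=[CH2:1].C=C[C:8](N)([OH:2])[CH2:3]C`, the bonds change at the saddle point within a ring of six atoms: C1, C3, C8, O2, H7 and N7.

Which bonds are these? The drawn structures tell. C3-C8 forms and H7-O2 forms, while C1-C3 breaks and N7-H7 breaks. C1-N7 rises to a double bond, and C8-O2 drops to a single bond. C3 carries its methyl group over to C8, H7 passes to O2, and the amide `C=CC(N)=O` becomes `C=CC(N)(O)CC`. What remains of the amine `CCCN` is the imine `C=N`.

Where do the structures of this step come from? The saddle point and the minima on both sides were optimised at B3LYP-D3(BJ)/def2-SVP, the geometry's own level. Every other level named here is a single point on those geometries. Three questions stay open: how high the barrier stands at the geometry's own level, what the single points give, and how far each of them differs from it.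

How high is the barrier at the geometry's own level? The level is B3LYP-D3(BJ)/def2-SVP in the gas phase and the energies are given in electronic energy, unless something else is named; a barrier is counted from the separated molecules. The calculation finds a barrier of 76.8 kcal/mol in electronic energy above the separated molecules at B3LYP-D3(BJ)/def2-SVP in the gas phase.

What do the single points give? The opening one yields a barrier of 85.2 kcal/mol in electronic energy above the separated molecules at B3LYP/def2-SVP//B3LYP-D3(BJ)/def2-SVP in the gas phase. The next one comes to a barrier of 87.1 kcal/mol in electronic energy above the separated molecules at M06-2X/def2-TZVP//B3LYP-D3(BJ)/def2-SVP in the gas phase. The remaining one stands at a barrier of 89.6 kcal/mol in electronic energy above the separated molecules at ωB97M-V/def2-TZVP//B3LYP-D3(BJ)/def2-SVP in the gas phase.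

What separates the two sides of the step, away from the saddle point? Starting from the geometry's own level, there is a reaction energy in electronic energy between the separate, relaxed molecules of the two sides at B3LYP-D3(BJ)/def2-SVP in the gas phase that comes to 29.4 kcal/mol. The opening single point has a reaction energy in electronic energy between the separate, relaxed molecules of the two sides at B3LYP/def2-SVP//B3LYP-D3(BJ)/def2-SVP in the gas phase that comes to 32.0 kcal/mol. The next shows a reaction energy in electronic energy between the separate, relaxed molecules of the two sides at M06-2X/def2-TZVP//B3LYP-D3(BJ)/def2-SVP in the gas phase that comes to 25.4 kcal/mol. The remaining one has a reaction energy in electronic energy between the separate, relaxed molecules of the two sides at ωB97M-V/def2-TZVP//B3LYP-D3(BJ)/def2-SVP in the gas phase that comes to 25.7 kcal/mol.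

How far do the barriers differ from the geometry's own level? The dispersion term comes on its own: at B3LYP-D3(BJ)/def2-SVP, in electronic energy, the D3(BJ) dispersion term lowers the barrier, counted from the separated molecules, by 8.4 kcal/mol. For the next level, going from B3LYP-D3(BJ)/def2-SVP to M06-2X/def2-TZVP//B3LYP-D3(BJ)/def2-SVP, in electronic energy in the gas phase, raises the barrier, counted from the separated molecules, by 10.4 kcal/mol. And for the remaining one, going from B3LYP-D3(BJ)/def2-SVP to ωB97M-V/def2-TZVP//B3LYP-D3(BJ)/def2-SVP, in electronic energy in the gas phase, raises the barrier, counted from the separated molecules, by 12.8 kcal/mol.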